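Two bonds have to be made and two broken in `C[S:9]C(F)(F)F.N#Cc1cccc([C:7](=[O:1])[O:4][OH:8])c1>>C[S@:9](C(F)(F)F)=[O:8].N#Cc1cccc([C:7]([OH:1])=[O:4])c1`: S9-O8 and H8-O1 form, O8-H8 and O8-O4 break. As drawn, from left to right, this step is an oxidation of a sulfide or thiophene at sulfur by a peracid. The sulfide `C[S:9]C(F)(F)F` is an open-chain molecule whose sulfur, S9, carries two carbon substituents, a methyl group and a trifluoromethyl group. The peracid `N#Cc1cccc([C:7](=[O:1])[O:4][OH:8])c1` has a benzene ring with two substituents in a meta relation, the cyano group and the peroxy acid group. That group begins at C7, the carbonyl carbon attached to the ring. C7 bears O1 by a double bond and O4 by a single bond; O4 is joined to O8 by a single bond, and O8 carries the hydrogen H8. The chain of O1, C7, O4, O8 and H8 holds every atom of the acid that takes part in the change, while the ring and the cyano group are drawn unchanged on both sides. The methyl and trifluoromethyl groups also stay on S9, and both carbon-sulfur bonds remain intact. O8 is the atom that passes between the molecules: it parts from O4 and from H8 and binds S9. H8 moves within the acid, from O8 to O1. Two further bonds change order as drawn: C7-O1 drops to a single bond and O4-C7 rises to a double bond. The products are the sulfoxide `C[S@@:9](=[O:8])C(F)(F)F`, in which S9 now bears O8 and is drawn as one configuration at sulfur, and the carboxylic acid `N#Cc1cccc([C:7](=[O:4])[OH:1])c1`, whose O1 now bears the former H8 and whose O4 is the new carbonyl oxygen. Both barriers are electronic energies in the gas phase, counted from the separated molecules, on geometries from B3LYP-D3(BJ)/def2-SVP. From B3LYP-D3(BJ)/def2-SVP to ωB97M-V/def2-TZVP this step's barrier goes from 10.0 kcal/mol to 20.0 kcal/mol: by +10.0 kcal/mol. The 56 steps of its class computed alike show +10.6 kcal/mol in the median for that change, eight of ten between +9.7 kcal/mol and +12.2 kcal/mol: this step lies inside that span. The barrier at B3LYP-D3(BJ)/def2-SVP with the class's median added came within 1.6 kcal/mol of the barrier at ωB97M-V/def2-TZVP in eight of ten or more of these steps: allow for as much on a next step of the class. This step's own sum, 20.6 kcal/mol, misses its barrier at ωB97M-V/def2-TZVP by 0.6 kcal/mol: within the allowance.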